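`C[c:5]1[n:6][n:2][n:4](-c2cccc(-c3ccc(Br)cc3)c2)[n:9]1`

The bonds to follow are C5-N6, N4-N2, C5-N9 and N2-N6, in this reaction: `C[c:5]1[n:6][n:2][n:4](-c2cccc(-c3ccc(Br)cc3)c2)[n:9]1>>C[C:5]#[N+:9][N-:4]c1cccc(-c2ccc(Br)cc2)c1.[N:6]#[N:2]`. The step drawn here, read from left to right, is a loss of dinitrogen from a 2,5-disubstituted tetrazole to a nitrile imine.

The starting material `C[c:5]1[n:6][n:2][n:4](-c2cccc(-c3ccc(Br)cc3)c2)[n:9]1` is a five-membered ring of one carbon and four nitrogens, and the ring runs C5, N6, N2, N4, N9 and back to C5. C5 is the one ring carbon and carries a methyl group. N4 is the ring nitrogen that carries the aryl group. That group is a benzene ring joined to N4, with a second benzene ring at its meta position, and that second ring has a bromine para to the link between the two rings. N6, N2 and N9 carry no substituent. N2 stands between N6 and N4; N9 stands between N4 and C5. Two ring bonds break: C5-N6 on one side of the ring and N4-N2 on the other. These two cuts take out the pair N6 and N2 as one unit, and the ring is open. N2-N6 is drawn as a triple bond in the free dinitrogen `N#N`. The other product, `C[C:5]#[N+:9][N-:4]c1cccc(-c2ccc(Br)cc2)c1`, is an open chain of C5, N9 and N4. In it C5-N9 is drawn as a triple bond, N9 bears a formal positive charge and N4 a formal negative charge, with the methyl group still on C5 and the aryl group still on N4.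

Barriers from the reactant at its lowest located minimum, in electronic energy, in the gas phase, on geometries optimised at B3LYP-D3(BJ)/def2-SVP. 39.0 kcal/mol at B3LYP-D3(BJ)/def2-SVP, 46.5 kcal/mol at ωB97M-V/def2-TZVP: this step's barrier moves by +7.5 kcal/mol between the two. That move has a median of +7.9 kcal/mol in its class (171 steps computed alike) and runs from +7.0 kcal/mol to +9.0 kcal/mol in eight of ten: this step lies inside that span. For a next step of this class computed alike: add the class's median to the barrier at B3LYP-D3(BJ)/def2-SVP and allow for 1.1 kcal/mol: in eight of ten or more of these steps the sum lay that near the barrier at ωB97M-V/def2-TZVP. For this step too the sum came within the allowance: 46.9 kcal/mol, 0.4 kcal/mol from its barrier at ωB97M-V/def2-TZVP; taken as it is, the barrier at B3LYP-D3(BJ)/def2-SVP misses that at ωB97M-V/def2-TZVP by 7.5 kcal/mol; this step is itself among the 171 steps counted.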